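Let us look at what is on the board before anything else. The diene `CO[C:1]([CH:5]=[CH2:3])=[CH2:6]` has a methoxy group on its inner carbon C1, and C1 is bonded to the methylene end C6 and to C5, which carries the other methylene end, C3. The dienophile `CO/[CH:8]=[CH:2]/[N+](=O)[O-]` has a nitro group on C2 and a methoxy group on C8, trans across the C8-C2 double bond. Each reacting carbon of the dienophile bears one substituent; the two diene ends bear none.

Two new bonds must form, and the ends can pair in two ways. In the meta connectivity C3 bonds to C8 and C6 bonds to C2, which we write as `CO[C:1]([CH:5]=[CH2:3])=[CH2:6].CO/[CH:8]=[CH:2]/[N+](=O)[O-]>>CO[C:1]1=[CH:5][CH2:3][C@@H:8](OC)[C@H:2]([N+](=O)[O-])[CH2:6]1`. In the para connectivity C3 bonds to C2 and C6 bonds to C8, as in `CO[C:1]([CH:5]=[CH2:3])=[CH2:6].CO/[CH:8]=[CH:2]/[N+](=O)[O-]>>CO[C:1]1=[CH:5][CH2:3][C@@H:2]([N+](=O)[O-])[C@H:8](OC)[CH2:6]1`. Whichever pairing we take, the reacting atoms form a ring of six atoms at the transition state. C5-C1 rises to a double bond, while C3-C5 drops to a single bond, C1-C6 drops to a single bond and C8-C2 drops to a single bond. Each pairing can go by an endo or an exo transition state. That leaves us four paths by name: exo meta, endo meta, endo para and exo para.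

What would we say from the structures alone? The forecaster reasoned that the methoxy group on C1 would enrich C6. It reasoned that the nitro group would make C8 the most electron-poor centre. It judged that the methoxy group on C8 would not reverse the site of attack. One would expect the para connectivity to give the best match, with C6 bonding to C8, and both meta paths should lie above both para paths. The forecaster thought that the nitro group would gain from lying over the diene's pi system. It reasoned that the endo path would then lie below the exo path in each connectivity, and it judged that the connectivity would count for more than the endo preference.

Unless something else is named, an energy here is an electronic energy at ωB97M-V/def2-TZVP on geometries from B3LYP-D3(BJ)/def2-SVP in the gas phase and a barrier is counted from the separated molecules. The blind forecast that the barriers would rise in the order the endo para path, the exo para path, the endo meta path and the exo meta path holds as far as the calculation tells them apart: in rising order of the barrier in electronic energy above the separated molecules at ωB97M-V/def2-TZVP//B3LYP-D3(BJ)/def2-SVP in the gas phase: the endo para path, 18.9 kcal/mol; the exo para path, 20.8 kcal/mol; the endo meta path, 23.9 kcal/mol, and the exo meta path, 24.6 kcal/mol, about the same.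

Now we walk to the four transition states and watch the two forming bonds. We stay with lengths for the moment. In the meta connectivity, the exo saddle point shows lengths of 2.07 Å for C3-C8 and 2.27 Å for C6-C2 at the transition state of the exo meta path. Its endo counterpart has lengths of 2.22 Å for C3-C8 and 2.27 Å for C6-C2 at the transition state of the endo meta path. Moving to the para connectivity, C3-C2 at the transition state of the endo para path, 2.53 Å, is longer than C6-C8, 2.06 Å. Staying with this connectivity, C6-C8 at the transition state of the exo para path, 1.91 Å, is shorter than C3-C2, 2.64 Å.

With the lengths on the board, we come to the two para paths side by side. The endo para path is favoured over the exo para path, of the paths computed, and the barrier in electronic energy above the separated molecules at ωB97M-V/def2-TZVP//B3LYP-D3(BJ)/def2-SVP in the gas phase of the endo para path lies 1.9 kcal/mol below that of the exo para path. Between the two endo paths, the barrier in electronic energy above the separated molecules at ωB97M-V/def2-TZVP//B3LYP-D3(BJ)/def2-SVP in the gas phase of the endo meta path lies 5.0 kcal/mol above that of the endo para path.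

What sets these four transition states apart? We need a measure of progress along each path. The bond orders are of Wiberg's kind, in the IAO basis, at B3LYP-D3(BJ)/def2-SVP.

We begin with the meta pair. On average the two forming bonds stand at 41% of their change in bond order at the transition state of the exo meta path, and the transition state of the exo meta path is central. On average the two forming bonds stand at 34% of their change in bond order at the transition state of the endo meta path, and the transition state of the endo meta path is early. Of the two bonds there, at the transition state of the endo meta path, C3-C8 and C6-C2 are about equally far along.

On to the para pair. On average the two forming bonds stand at 34% of their change in bond order at the transition state of the endo para path, and the transition state of the endo para path is early. As for its bond pair, C6-C8 is further along than C3-C2 at the transition state of the endo para path. On average the two forming bonds stand at 38% of their change in bond order at the transition state of the exo para path, and the transition state of the exo para path is early. At the transition state of the exo para path, C6-C8 is further along than C3-C2.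

How evenly do the two bonds come along on each path? In rising order of the synchronicity at the transition state: the exo para path, 0.51; the endo para path, 0.58; the exo meta path, 0.86; the endo meta path, 0.94.

Last, we look at the products of the two connectivities. In rising order of the reaction energy in electronic energy between the separate, relaxed molecules of the two sides at ωB97M-V/def2-TZVP//B3LYP-D3(BJ)/def2-SVP in the gas phase: the endo para path, -45.9 kcal/mol, and the exo para path, -45.9 kcal/mol, and the endo meta path, -45.5 kcal/mol, and the exo meta path, -45.5 kcal/mol, about the same.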